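Student: In `CC(=O)OC[CH:4]=[O+:3][BH3-:6]>>CC(=O)OC[CH2:4][O:3][BH2:6]`, which bonds change, and what sits at the reacting atoms?

Tutor: The bond H6-C4 has to be made and the bond B6-H6 has to be broken. The step drawn here, read from left to right, is a hydride shift from boron to carbon in the Lewis adduct of a borane and a carbonyl compound. In the reactant, O3 carries a formal positive charge and is bonded to B6 and, by a double bond, to C4. B6 carries a formal negative charge and three hydrogens, H6 among them. C4 bears one hydrogen and a methylene carbon, and that carbon carries the oxygen of an acetate ester group. H6 passes from B6 to C4, and C4-O3 drops to a single bond. In the product, C4 bears two hydrogens, B6 bears two hydrogens and is neutral, and O3 is neutral and joins C4 to B6 by single bonds. A solvent model enters by single points alone, on the geometries optimised in the gas phase; all barriers rest on electronic energies from B3LYP-D3(BJ)/def2-SVP; the zero of every barrier is the reactant at its lowest located minimum. This step's barrier stands at 17.7 kcal/mol in a conductor-like polarizable continuum model of acetonitrile and at 18.0 kcal/mol in the SMD (solvation model based on density) continuum model of acetonitrile; the shift with the change of model is +0.3 kcal/mol. With 257 steps of this class counted, the shift of the barrier has +0.6 kcal/mol as its median and +0.3 kcal/mol to +0.8 kcal/mol as the span of eight in ten; this step, itself counted, lies at the lower edge of that span. For a further step that belongs to this class, add 0.6 kcal/mol to the value in the conductor-like model of acetonitrile, and the result estimates that step's barrier in the SMD model of acetonitrile, the margin being 0.3 kcal/mol (so far does the span reach from its median); the margin speaks of the shift alone and leaves open whether either model is right. On the present step 17.7 kcal/mol plus 0.6 kcal/mol comes out at 18.3 kcal/mol, beside 18.0 kcal/mol computed in the SMD model of acetonitrile; the two lie 0.3 kcal/mol apart, inside the margin; with nothing added the gap would be the same, 0.3 kcal/mol.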